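Which bonds have to be made and broken in the step `C[Si](C)(C)C[C:9]1=[CH:8][N:6](C)[C:4](=[O:1])[C:7]1=O>>C[Si](C)(C)C[C:9](/[CH:8]=[N:6]/C)=[C:7]=O.[C-:4]#[O+:1]`, and what sits at the atoms that react?

The step drawn here, read from left to right, is a loss of carbon monoxide from a pyrrole-2,3-dione to an imidoylketene.

The step breaks two bonds, N6-C4 and C4-C7, and forms none. The reactant is a five-membered ring of N6, C4, C7, C9 and C8. C4 is a ring carbonyl carbon, double-bonded to O1 and joined to N6 and C7. C7 is a second ring carbonyl carbon with its own oxygen, and it is joined to C9. N6 carries a methyl group, C8 carries one hydrogen, and C9 carries a trimethylsilylmethyl group, whose methylene carbon stands between C9 and the silicon atom. One product is carbon monoxide, made of C4 and O1, with the C4-O1 bond drawn triple, a formal negative charge on C4 and a formal positive charge on O1. The other product is an open chain in which C9-C8 drops to a single bond, N6-C8 rises to a double bond and C7-C9 rises to a double bond. N6 then has two neighbours, its methyl carbon and C8.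

Every structure stays as optimised in the gas phase; a solvent model changes the energy alone; barriers are told in electronic energy, at B3LYP-D3(BJ)/def2-SVP; as its zero a barrier has the reactant at its lowest located minimum. This step has a barrier of 52.4 kcal/mol in a conductor-like polarizable continuum model of acetonitrile and one of 53.5 kcal/mol in the SMD (solvation model based on density) continuum model of acetonitrile; the shift with the change of model is +1.1 kcal/mol. With 245 steps of this class counted, the barrier shifts by a median of +1.6 kcal/mol, in eight of ten steps by +1.3 kcal/mol to +1.9 kcal/mol; this step belongs to those counted and lies below that span. As for a further step of this class, add 1.6 kcal/mol to the value in the conductor-like model of acetonitrile, and the result estimates that step's barrier in the SMD model of acetonitrile; the margin that goes with the estimate is 0.3 kcal/mol, the farthest that the span runs from its median; the margin speaks of the shift alone and leaves open whether either model is right. Taking this step as the case, 52.4 kcal/mol plus 1.6 kcal/mol is 54.0 kcal/mol, beside 53.5 kcal/mol computed in the SMD model of acetonitrile; the two lie 0.5 kcal/mol apart, outside the margin; had nothing been added, 1.1 kcal/mol would lie between the two.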